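Which bonds have to be made and which broken in `C[CH:3]=[C:7]=O.CCC(C)=[C:4]=[O:1]>>CC/C(C)=[C:4]1/[C@@H:3](C)[C:7](=O)[O:1]1`? Two bonds form, C3-C4 and C7-O1, and the product holds a four-membered ring of C3, C4, O1 and C7. Nothing is broken outright as drawn: C3-C7 drops to a single bond, and C4-O1 drops to a single bond. C4 keeps a double bond to the carbon that bears the ethyl and methyl groups. As drawn, from left to right, this step is a [2+2] cycloaddition of two ketenes to a 4-alkylidene beta-lactone (the diketene type).

The saddle point of this step and the minima on both sides were optimised at B3LYP-D3(BJ)/def2-SVP. Every other level met here is a single point on those geometries. A careful reader has to ask what becomes of the barrier once the level changes. How far does it shift at each of the other levels, and in which direction? How high does it then stand at each one? And what becomes of the reaction energy? Unless something else is named, an energy here is an electronic energy at B3LYP-D3(BJ)/def2-SVP in the gas phase, and a barrier is counted from the separated molecules.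

The shifts have to be known before anything else. Begin with the level that differs from the geometry's own in basis set alone. Going from B3LYP-D3(BJ)/def2-SVP to B3LYP-D3(BJ)/def2-TZVP//B3LYP-D3(BJ)/def2-SVP, in electronic energy in the gas phase, raises the barrier, counted from the separated molecules, by 3.1 kcal/mol. The next level changes two things at once, the basis set and the dispersion treatment. Going from B3LYP-D3(BJ)/def2-SVP to B3LYP/6-31G(d)//B3LYP-D3(BJ)/def2-SVP, in electronic energy in the gas phase, raises the barrier, counted from the separated molecules, by 5.0 kcal/mol. A third level keeps that same basis set and takes a different functional. Going from B3LYP-D3(BJ)/def2-SVP to M06-2X/6-31G(d)//B3LYP-D3(BJ)/def2-SVP, in electronic energy in the gas phase, raises the barrier, counted from the separated molecules, by 1.8 kcal/mol. The last one returns to the geometry's own basis set, again with a different functional. Going from B3LYP-D3(BJ)/def2-SVP to ωB97X-D/def2-SVP//B3LYP-D3(BJ)/def2-SVP, in electronic energy in the gas phase, raises the barrier, counted from the separated molecules, by 2.1 kcal/mol.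

How high is the saddle point itself, then? The reference for all four shifts is the geometry's own level. For this saddle point the calculation has a barrier of 17.2 kcal/mol in electronic energy above the separated molecules at B3LYP-D3(BJ)/def2-SVP in the gas phase. In the same sequence comes a barrier of 20.3 kcal/mol in electronic energy above the separated molecules at B3LYP-D3(BJ)/def2-TZVP//B3LYP-D3(BJ)/def2-SVP in the gas phase. Next stands a barrier of 22.2 kcal/mol in electronic energy above the separated molecules at B3LYP/6-31G(d)//B3LYP-D3(BJ)/def2-SVP in the gas phase. The third entry is a barrier of 19.0 kcal/mol in electronic energy above the separated molecules at M06-2X/6-31G(d)//B3LYP-D3(BJ)/def2-SVP in the gas phase. The sequence closes with a barrier of 19.3 kcal/mol in electronic energy above the separated molecules at ωB97X-D/def2-SVP//B3LYP-D3(BJ)/def2-SVP in the gas phase.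

What remains to be asked concerns the two ends of the step, the separate ketenes and the product. Here the calculation has a reaction energy of -33.8 kcal/mol in electronic energy between the separate, relaxed molecules of the two sides at B3LYP-D3(BJ)/def2-SVP in the gas phase. In the same sequence comes a reaction energy of -27.4 kcal/mol in electronic energy between the separate, relaxed molecules of the two sides at B3LYP-D3(BJ)/def2-TZVP//B3LYP-D3(BJ)/def2-SVP in the gas phase. Next stands a reaction energy of -30.5 kcal/mol in electronic energy between the separate, relaxed molecules of the two sides at B3LYP/6-31G(d)//B3LYP-D3(BJ)/def2-SVP in the gas phase. The third entry is a reaction energy of -38.9 kcal/mol in electronic energy between the separate, relaxed molecules of the two sides at M06-2X/6-31G(d)//B3LYP-D3(BJ)/def2-SVP in the gas phase. The sequence closes with a reaction energy of -39.3 kcal/mol in electronic energy between the separate, relaxed molecules of the two sides at ωB97X-D/def2-SVP//B3LYP-D3(BJ)/def2-SVP in the gas phase. Outside that comparison, ωB97M-V/def2-TZVP, which benchmarks usually find more accurate, gives this step a reaction energy of -34.3 kcal/mol on the same geometries.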